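The diene `[CH2:2]=[CH:9]/[CH:3]=[CH:4]/COC` carries a methoxymethyl group on C4 and ends in the methylene carbon C2. The dienophile `[CH2:8]=[C:6](Cl)C=O` carries a chlorine atom and a formyl group on C6, and its other alkene carbon, C8, is a methylene end. With labels, the step reads `COC/[CH:4]=[CH:3]/[CH:9]=[CH2:2].O=C[C:6](Cl)=[CH2:8]>>COC[C@H:4]1[CH:3]=[CH:9][CH2:2][CH2:8][C@:6]1(Cl)C=O`. The step drawn here, read from left to right, is a Diels-Alder reaction. Two bonds form, C2-C8 and C4-C6. C9-C3 rises to a double bond, while C3-C4, C2-C9 and C8-C6 each drop to a single bond. The product holds a six-membered ring with the chlorine atom and the formyl group on C6.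

From the structures one would expect the formyl group and the chlorine on C6 to withdraw electron density. The forecaster reasoned that this would activate the dienophile strongly. Six electrons should move in a single concerted event with one saddle point. It expected the quaternary centre forming at C6 to push the barrier up. The forecaster judged that two pi bonds would turn into two sigma bonds. A strongly downhill step should result. It expected the quaternary centre and the lost conjugation of the aldehyde with the alkene to trim that gain slightly.

How high, then, is the saddle point? Unless something else is named, barriers are counted from the separated molecules and given in electronic energy, in the gas phase, at ωB97M-V/def2-TZVP//B3LYP-D3(BJ)/def2-SVP. The calculation arrives at a barrier that comes to 15.2 kcal/mol above the separated molecules, in electronic energy at ωB97M-V/def2-TZVP//B3LYP-D3(BJ)/def2-SVP in the gas phase. The blind forecast of 17.0 kcal/mol for the barrier in electronic energy above the separated molecules at ωB97M-V/def2-TZVP//B3LYP-D3(BJ)/def2-SVP in the gas phase came out 1.8 kcal/mol too high, which counts as a hit.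

The count can also start from the complex that the two partners form, which gives a barrier that comes to 18.0 kcal/mol above the complex of the two partners, in electronic energy at ωB97M-V/def2-TZVP//B3LYP-D3(BJ)/def2-SVP in the gas phase. The level of the geometries also separates the two zeros. Counted from the complex of the two partners the barrier in electronic energy at B3LYP-D3(BJ)/def2-SVP in the gas phase is 5.5 kcal/mol higher than counted from the separated molecules. Keep basis-set superposition in mind: with a double-zeta basis, partners that sit close use each other's basis functions, so the complex and the saddle point both come out a few kcal/mol too low relative to the separated molecules.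

Now the level of theory, with the geometries kept. On the geometries optimised at B3LYP-D3(BJ)/def2-SVP, the saddle point's and those of the minima on both sides, the barrier in electronic energy above the separated molecules in the gas phase comes to 6.8 kcal/mol at B3LYP-D3(BJ)/def2-SVP, 11.2 kcal/mol at B3LYP-D3(BJ)/def2-TZVP, 9.2 kcal/mol at PBE0-D3(BJ)/def2-TZVP, 13.6 kcal/mol at ωB97X-D/6-311+G(d,p) and 15.2 kcal/mol at ωB97M-V/def2-TZVP. One comparison keeps the functional and changes the basis set. With B3LYP-D3(BJ)/def2-SVP as the reference, B3LYP-D3(BJ)/def2-TZVP//B3LYP-D3(BJ)/def2-SVP gives a barrier, counted from the separated molecules, that is 4.4 kcal/mol higher, in electronic energy in the gas phase. Two others change the functional as well. With B3LYP-D3(BJ)/def2-SVP as the reference, PBE0-D3(BJ)/def2-TZVP//B3LYP-D3(BJ)/def2-SVP gives a barrier, counted from the separated molecules, that is 2.4 kcal/mol higher, in electronic energy in the gas phase. With B3LYP-D3(BJ)/def2-SVP as the reference, ωB97X-D/6-311+G(d,p)//B3LYP-D3(BJ)/def2-SVP gives a barrier, counted from the separated molecules, that is 6.8 kcal/mol higher, in electronic energy in the gas phase.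

The step delivers a reaction energy that comes to -49.7 kcal/mol between the separate, relaxed molecules of the two sides, in electronic energy at ωB97M-V/def2-TZVP//B3LYP-D3(BJ)/def2-SVP in the gas phase. The blind forecast of -36.0 kcal/mol for the reaction energy in electronic energy between the separate, relaxed molecules of the two sides at ωB97M-V/def2-TZVP//B3LYP-D3(BJ)/def2-SVP in the gas phase came out 13.7 kcal/mol too high. The path shows a reaction energy that comes to -46.7 kcal/mol between the minima at the two ends of the path, in electronic energy at ωB97M-V/def2-TZVP//B3LYP-D3(BJ)/def2-SVP in the gas phase. The step also has a reaction energy that comes to -43.4 kcal/mol between the minima at the two ends of the path, in electronic energy at B3LYP-D3(BJ)/def2-SVP in the gas phase.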